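Look at the groups around the reacting atoms in this reaction: `CC(C)(C[CH2:6]C)[CH:2]=[O:5]>>CC1(C)C[CH:6](C)[CH:2]1[OH:5]`. This step is classed by the bonds that change in it: a carbon-carbon bond forms, a hydrogen-oxygen bond forms, a carbon-hydrogen bond breaks and a carbon-oxygen double bond becomes a single bond; the other members are steps that start from one molecule, taken from two public data sets and computed anew, that share this pattern. Of a structure only the changing bonds, and which of them have an atom in common, decide on membership; 10 non-hydrogen atoms is the largest member's size.

What are you looking at on the left? An aldehyde on a five-carbon chain, with two methyl groups on the carbon next to the carbonyl group. What does C2 carry? It is the carbonyl carbon, double-bonded to O5, with one hydrogen of its own, and its other neighbour is that quaternary carbon. Where do you find C6? Walk along the chain from the quaternary carbon: a methylene group, then C6, itself a methylene carbon, which carries the terminal methyl group, H6 and one further hydrogen. And O5? It is bonded to C2 alone. Which bonds change? C6-H6 breaks, and the new O5-H6 bond forms on the oxygen. C6-C2 forms, and C2-O5 drops to a single bond. At the saddle point C6, C2, O5 and H6 form a ring of four atoms. What is new in the product? A cyclobutane ring, closed by C6-C2, in which C2 now bears a hydroxyl group and C6 its methyl group and one hydrogen.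

In this class one molecule passes through the saddle point; its barriers here are measured from the minimum at the reactant end of the path, at B3LYP-D3(BJ)/def2-SVP, gas phase, on that level's own geometries and harmonic frequencies. Vibrations keep half a quantum each even at absolute zero: the zero-point energy; its change on the way to the saddle point goes into the barrier. The electronic barrier of this step, 86.3 kcal/mol, becomes 82.8 kcal/mol with zero-point energy: the correction amounts to -3.5 kcal/mol. Four in five of 96 counted steps of the class show a correction from -4.5 kcal/mol to -2.6 kcal/mol, median -3.5 kcal/mol; this step's correction lies inside that range. For a further step of the class: its electronic barrier less 3.5 kcal/mol, margin 1.0 kcal/mol: enough in at least four of five counted steps. Here: 82.8 kcal/mol with the median correction, 82.8 kcal/mol by the calculation: 0.0 kcal/mol apart, inside the margin.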